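The reactant `C[N:4](O)[C:1](=O)[C:5](C)(C)[C:3]#N` is an amide whose nitrogen N4 carries a methyl group and a hydroxyl group. Its carbonyl carbon C1 is bonded on the other side to C5, a quaternary carbon that bears two methyl groups and the cyano group, whose carbon is C3. The products are the ketene `C[C:5](C)=[C:1]=O` and the cyanamide `C[N:4](O)[C:3]#N`. Reading one side against the other, N4-C3 forms, while C5-C3 breaks and N4-C1 breaks. The bond C5-C1 rises to a double bond, the cumulated one of the ketene. The reacting atoms N4, C1, C5 and C3 form a ring of four atoms at the transition state.

What would one expect from these structures alone? The forecaster reasoned that a shift through four centres should be costly, since the lone pair on nitrogen would have to reach the cyano carbon at a sharp angle. It thought that the stabilisation of the amide would be given up on the way. The forecaster judged that the hydroxyl group on nitrogen, the two methyl groups on C5 and the cyano group as acceptor would each ease the step, yet it expected the barrier to stay high for a stable tertiary amide. For the sequence, the forecaster pictured the attack of nitrogen on the cyano carbon as the opening event, so that N4-C3 would change before N4-C1. With bond making expected to precede bond breaking, the path should then run in two stages through a single transition state. The forecaster argued that the new bond would already be growing while the old ones were still partly intact, and it concluded that the transition state should be central.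

Two conventions are needed for following the path. For the energies, energies are given in electronic energy at B3LYP-D3(BJ)/def2-SVP in the gas phase, unless something else is named, and a barrier is counted from the minimum at the reactant end of the path. For the bonds, the bond orders are of Wiberg's kind, in the IAO basis and the charges are IAO charges.

The place to begin is the reactant end of the stretch, with attention to the distance between N4 and the cyano carbon and to the two bonds that are to be given up: 1% into the stretch of the path in which the bonds change, the electronic energy at B3LYP-D3(BJ)/def2-SVP in the gas phase stands at 25.7 kcal/mol above the minimum at the reactant end of the path; N4-C3 is 2.45 Å long (bond order 0.02), C5-C3 is 1.47 Å long (1.01), N4-C1 is 1.43 Å long (1.03).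

Where does the top of the path lie? In the calculation, the transition state comes at 63% of the stretch of the path in which the bonds change. The climb to it comes out as a barrier of 81.0 kcal/mol in electronic energy above the minimum at the reactant end of the path at B3LYP-D3(BJ)/def2-SVP in the gas phase. On the same geometries, the second functional yields a barrier of 84.0 kcal/mol in electronic energy above the minimum at the reactant end of the path at ωB97M-V/def2-TZVP//B3LYP-D3(BJ)/def2-SVP in the gas phase. On the height, the blind forecast of 44.0 kcal/mol for the barrier in electronic energy above the minimum at the reactant end of the path at B3LYP-D3(BJ)/def2-SVP in the gas phase lies 37.0 kcal/mol under the calculated value. Regarding the position of the saddle point, the blind forecast that the transition state would be central holds: judged by how far the bond changes have come, the transition state is central.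

Beyond the top, the bond to look at is the one between the quaternary carbon and the cyano carbon, set beside the two bonds at nitrogen: 74% into the stretch of the path in which the bonds change, the electronic energy at B3LYP-D3(BJ)/def2-SVP in the gas phase stands at 78.4 kcal/mol above the minimum at the reactant end of the path; N4-C3 is 1.45 Å long (bond order 0.94), C5-C3 is 1.82 Å long (0.48), N4-C1 is 2.32 Å long (0.14).

Do the bonds change together or one after the other? For the new bond and the carbon-carbon bond, along the path N4-C3 changes before C5-C3. Between the two cleavages, along the path C5-C3 lags behind N4-C1. The blind forecast that N4-C3 would change before N4-C1 along the path stays open: the calculation does not settle it. As to the overall course, the forecast that the path would run in two stages does not hold: the path runs in one stage.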